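In `C/[N:1]=[CH:6]/[C:9](Cl)=[CH:8]\[O:3][SiH:7](C)C>>C[N:1](/[CH:6]=[C:9](/Cl)[CH:8]=[O:3])[SiH:7](C)C`, what has to happen to the bonds, and what do I allow for on the barrier of a next step like it?

N1-Si7 has to form and O3-Si7 has to break. The step drawn here, read from left to right, is a 1,5-shift of a silyl group from oxygen to nitrogen. Let us read the reactant along its chain, which runs N1, C6, C9, C8, O3, Si7. N1 carries a methyl group and is joined to C6 by the double bond of an imine. C6 carries one hydrogen and a single bond to C9. C9 carries the chlorine atom and is joined to C8 by a double bond. C8 carries one hydrogen and O3; that end of the chain is a silyl enol ether. Si7 carries one hydrogen and two methyl groups. With silicon on nitrogen, the double bonds of the chain have to change places: N1-C6 drops to a single bond, C6-C9 rises to a double bond, C9-C8 drops to a single bond and C8-O3 rises to a double bond. The product is an aldehyde at C8, and its N1 now bears three single bonds, to the methyl group, C6 and Si7.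

Geometries from B3LYP-D3(BJ)/def2-SVP; on them electronic energies in the gas phase, barriers from the reactant at its lowest located minimum. This step's barrier is 4.7 kcal/mol at B3LYP-D3(BJ)/def2-SVP and 5.1 kcal/mol at ωB97M-V/def2-TZVP: it moves by +0.4 kcal/mol. That move has a median of +0.2 kcal/mol in its class (64 steps computed alike) and runs from -0.7 kcal/mol to +2.1 kcal/mol in eight of ten: this step lies inside that span. The class's median move is small, +0.2 kcal/mol, so it is the allowance that counts; take the barrier at B3LYP-D3(BJ)/def2-SVP of a next step computed alike and add the median of its class; the barrier at ωB97M-V/def2-TZVP should lie within 1.9 kcal/mol of that: in the class itself that held for eight of ten or more of the steps. Left as it stands, this step's 4.7 kcal/mol at B3LYP-D3(BJ)/def2-SVP lies 0.4 kcal/mol from its barrier at ωB97M-V/def2-TZVP; the class's median added gives a sum of 4.9 kcal/mol, 0.2 kcal/mol away: within the allowance. This step is one of the 64 steps counted.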